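`C[C@@H:5]([CH:3]=[O:2])[C:4](=O)[NH2:8]`

A: Start with the bonds. O2-H8 forms, N8-H8 breaks, C5-C4 breaks. The starting material is `C[C@@H:5]([CH:3]=[O:2])[C:4](=O)[NH2:8]`: C5 carries a methyl group, the aldehyde carbon C3 and the amide carbon C4, and H8 sits on the amide nitrogen N8.

B: And what leaves?

A: Two fragments, `C/[CH:5]=[CH:3]\[OH:2]` and `O=[C:4]=[NH:8]`. H8 ends on the aldehyde oxygen O2. In the drawn structures C5-C3 rises to a double bond, C3-O2 drops to a single bond, and C4-N8 rises to a double bond.

B: Count the reacting atoms for me.

A: O2, C3, C5, C4, N8, H8. At the saddle point they form a ring of six atoms.

B: Then the questions are plain. How high is the saddle point above the reactant minimum, and how much does that number move when the level changes?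

A: The convention comes before any number: barriers are counted from the minimum at the reactant end of the path; unless something else is named they are given in electronic energy, in the gas phase, at B3LYP-D3(BJ)/def2-SVP. On the geometry's own terms the calculation gives a barrier of 40.6 kcal/mol in electronic energy above the minimum at the reactant end of the path at B3LYP-D3(BJ)/def2-SVP in the gas phase.

B: And the far side of the path?

A: For the two fragments the calculation gives a reaction energy of 22.5 kcal/mol in electronic energy between the minima at the two ends of the path at B3LYP-D3(BJ)/def2-SVP in the gas phase.

B: Now the other levels, as single points on those optimised structures. Begin with the same functional and basis set, minus the dispersion term.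

A: There the calculation gives a barrier of 41.4 kcal/mol in electronic energy above the minimum at the reactant end of the path at B3LYP/def2-SVP//B3LYP-D3(BJ)/def2-SVP in the gas phase. As for the shift, going from B3LYP-D3(BJ)/def2-SVP to B3LYP/def2-SVP//B3LYP-D3(BJ)/def2-SVP, in electronic energy in the gas phase, moves the barrier, counted from the minimum at the reactant end of the path, by 0.8 kcal/mol, which counts as about the same. The matching value for the fragments is a reaction energy of 20.7 kcal/mol in electronic energy between the minima at the two ends of the path at B3LYP/def2-SVP//B3LYP-D3(BJ)/def2-SVP in the gas phase.

B: Next functional, next basis set.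

A: The calculation gives a barrier of 42.9 kcal/mol in electronic energy above the minimum at the reactant end of the path at M06-2X/def2-TZVP//B3LYP-D3(BJ)/def2-SVP in the gas phase. Against the geometry's own level, going from B3LYP-D3(BJ)/def2-SVP to M06-2X/def2-TZVP//B3LYP-D3(BJ)/def2-SVP, in electronic energy in the gas phase, raises the barrier, counted from the minimum at the reactant end of the path, by 2.3 kcal/mol. Across the step it gives a reaction energy of 20.0 kcal/mol in electronic energy between the minima at the two ends of the path at M06-2X/def2-TZVP//B3LYP-D3(BJ)/def2-SVP in the gas phase.

B: One functional remains, in that same basis set. What does it give across the step, what for the saddle point, and what is its shift?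

A: Across the step the calculation gives a reaction energy of 22.2 kcal/mol in electronic energy between the minima at the two ends of the path at ωB97M-V/def2-TZVP//B3LYP-D3(BJ)/def2-SVP in the gas phase. For the saddle point it gives a barrier of 45.6 kcal/mol in electronic energy above the minimum at the reactant end of the path at ωB97M-V/def2-TZVP//B3LYP-D3(BJ)/def2-SVP in the gas phase. Against the geometry's own level, going from B3LYP-D3(BJ)/def2-SVP to ωB97M-V/def2-TZVP//B3LYP-D3(BJ)/def2-SVP, in electronic energy in the gas phase, raises the barrier, counted from the minimum at the reactant end of the path, by 5.0 kcal/mol.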